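`C[Si](C)(C)C[C:6]1=[CH:1][C@H:8](C)[O:3]1>>C[Si](C)(C)C[C:6](/[CH:1]=[CH:8]/C)=[O:3]`

`C[Si](C)(C)O[C:6]1=[CH:1][C@H:8](C)[O:3]1>>C[Si](C)(C)O[C:6](/[CH:1]=[CH:8]/C)=[O:3]`

Each of the two reactions drawn here, read from left to right, is a four-electron ring opening of a 2H-oxete.

Both molecules share a four-membered ring of O3, C6, C1 and C8, with a double bond between C6 and C1 and single bonds joining C1 to C8, C8 to O3 and O3 to C6. C1 bears one hydrogen; C8 is a stereocentre with a methyl group and a hydrogen. In both reactions the O3-C8 bond breaks, and no bond forms between atoms that were previously unbonded. O3-C6 rises to a double bond, C1-C8 rises to a double bond, and C6-C1 drops to a single bond. The one group that is changed stands on C6: a (trimethylsilyl)methyl group in the (trimethylsilyl)methyl member, where a methylene carbon links silicon to the ring, and a trimethylsiloxy group in the trimethylsiloxy member, where an oxygen atom makes that link. C6 is no end of the breaking bond; it sits next to O3, which is one end. The products are open-chain. The (trimethylsilyl)methyl member gives an unsaturated ketone, the trimethylsiloxy member an unsaturated silyl ester, each with C6 as the carbonyl carbon and a trans double bond from C1 to C8, which carries the methyl group.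

The two barriers have one kind of zero: the reactant at its lowest located minimum; all barriers here are electronic energies from one level, B3LYP-D3(BJ)/def2-SVP; a gap is called only where it is larger than 1.0 kcal/mol; no structure is optimised anew in the solvent model: the geometries are the gas-phase ones. The barriers in the gas phase are 22.3 kcal/mol for the (trimethylsilyl)methyl member and 18.4 kcal/mol for the trimethylsiloxy member; the trimethylsiloxy member's is the lower by 3.9 kcal/mol. The (trimethylsilyl)methyl member comes to a barrier of 20.9 kcal/mol in a conductor-like polarizable continuum model of acetonitrile, the trimethylsiloxy member to one of 16.7 kcal/mol; the gap is 4.2 kcal/mol, and the lower barrier is the trimethylsiloxy member's. The (trimethylsilyl)methyl member's barrier moves by -1.4 kcal/mol from the gas phase to the conductor-like model of acetonitrile, the trimethylsiloxy member's by -1.7 kcal/mol: the gap (the trimethylsiloxy member's barrier less the (trimethylsilyl)methyl member's) goes from -3.9 kcal/mol to -4.2 kcal/mol and so moves by 0.3 kcal/mol. For the 368 pairs counted in this class, which 264 reactions make up, a barrier's move has a median size of 1.8 kcal/mol, a gap's move one of 0.4 kcal/mol, and eight of ten gaps move by no more than 0.9 kcal/mol; among the 296 pairs with a called gap in the gas phase the order is the same in the conductor-like model of acetonitrile for 287, the other way round for none and too close to call for 9; this pair is among those counted. As for a further pair of this class, the gap in the conductor-like model of acetonitrile is usually found within 0.9 kcal/mol of the gap in the gas phase; the barriers themselves move at least twice as far: 1.8 kcal/mol in the median against 0.4 kcal/mol; these numbers are on the change of medium alone, not on how true the continuum model is. Worked on this pair: a move of 0.3 kcal/mol, within the 0.9 kcal/mol that eight of ten keep; and the order stands: the lower barrier is the trimethylsiloxy member's in the gas phase and in the conductor-like model of acetonitrile.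

How often such an estimate holds was counted on some computed cases of the class; for further cases it may hold less often.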